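`COC(=O)C[C:8](=[CH2:7])[CH2:5][S@@:1](C)=[O:2]>>COC(=O)C[C:8]([CH2:7][O:2][S:1]C)=[CH2:5]`

`C[S@@:1]([CH2:5][C:8](C(=O)C(F)(F)F)=[CH2:7])=[O:2]>>C[S:1][O:2][CH2:7][C:8](C(=O)C(F)(F)F)=[CH2:5]`

Read from left to right, both reactions drawn here are of one class: each is a [2,3]-sigmatropic rearrangement of an allylic sulfoxide or selenoxide (the Mislow-Evans type).

One group separates the two structures, and it stands on C8: the (methoxycarbonyl)methyl member carries a methylene bearing a methyl ester there, and the trifluoroacetyl member carries a ketone carbonyl capped by a trifluoromethyl group. The rest of the drawing is shared. Each molecule is an allylic sulfoxide: S1 bears a methyl group and the oxygen O2, and it is tied through the methylene C5 to C8, which is double-bonded to the terminal methylene C7. In both reactions C7-O2 forms and C5-S1 breaks. C8-C5 rises to a double bond, C7-C8 drops to a single bond, and S1-O2 drops to a single bond. The reacting atoms S1, O2, C7, C8 and C5 form a ring of five atoms. C8 is one of those atoms, and it keeps the same three neighbours, so the changed group sits directly on a reacting atom. Each product has its terminal alkene between C8 and C5, while C7 carries O2 and O2 carries S1, which keeps its methyl group.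

The numbers compared are electronic energies at B3LYP-D3(BJ)/def2-SVP; a barrier means, for both members, the height above the reactant at its lowest located minimum; two barriers that lie 1.0 kcal/mol or less apart count as too close to call; the energies in both media rest on the geometries optimised in the gas phase.

The (methoxycarbonyl)methyl member's barrier stands at 15.8 kcal/mol and the trifluoroacetyl member's at 11.2 kcal/mol in the gas phase; between the two lies a gap of 4.6 kcal/mol, the trifluoroacetyl member being the lower.

The barriers in a conductor-like polarizable continuum model of toluene are 17.4 kcal/mol for the (methoxycarbonyl)methyl member and 11.4 kcal/mol for the trifluoroacetyl member, a gap of 6.0 kcal/mol with the trifluoroacetyl member as the lower.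

With the change of medium the (methoxycarbonyl)methyl member's barrier moves by +1.6 kcal/mol and the trifluoroacetyl member's by +0.2 kcal/mol; the gap, the trifluoroacetyl member's barrier less the (methoxycarbonyl)methyl member's, goes from -4.6 kcal/mol to -6.0 kcal/mol: a move of 1.4 kcal/mol.

Over 156 counted pairs, made of 125 reactions of this class, the sizes of the moves have these medians: 1.5 kcal/mol for a barrier, 0.2 kcal/mol for a gap; for eight of ten gaps the move is 0.6 kcal/mol or less; of the 86 pairs whose gap is called in the gas phase, the order is kept in the conductor-like model of toluene by 77, turned round by none and too close to call for 9; this pair is among those counted.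

As for a further pair of this class, the gap in the gas phase stands for the gap in the conductor-like model of toluene, give or take 0.6 kcal/mol in eight cases of ten; a barrier by itself moves by 1.5 kcal/mol in the median, at least twice as far as a gap (0.2 kcal/mol); how true the continuum model is lies outside these numbers.

Here the gap moves by 1.4 kcal/mol and so lies beyond the 0.6 kcal/mol that eight of ten keep; the order of the two holds, with the trifluoroacetyl member the lower in the gas phase as in the conductor-like model of toluene.

How often such an estimate holds was counted on some computed cases of the class; for further cases it may hold less often.

With the geometries unchanged, a better level, ωB97M-V/def2-TZVP, gives gas-phase barriers of 29.9 kcal/mol for the (methoxycarbonyl)methyl member and 19.8 kcal/mol for the trifluoroacetyl member.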